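In `CS[C:5](=[S:8])[O:1][c:3]1ccc(-c2c(F)c(F)c(F)c(F)c2F)cc1>>CS[C:5]([S:8][c:3]1ccc(-c2c(F)c(F)c(F)c(F)c2F)cc1)=[O:1]`, which bonds have to be made and which have to be broken?

C3-S8 has to form, and C3-O1 has to break. As drawn, from left to right, this step is a 1,3 shift of an aryl group from oxygen to sulfur in O-aryl thiono compounds.

Let us read the two molecules slowly, starting on the left. The reactant is `CS[C:5](=[S:8])[O:1][c:3]1ccc(-c2c(F)c(F)c(F)c(F)c2F)cc1`. Its central carbon, C5, has three partners: S8 through a double bond, O1 through a single bond, and a further sulfur that carries a methyl group. S8 has C5 as its one partner here, whereas O1 stands between C5 and C3. C3 belongs to a six-membered benzene ring, and the four ring carbons that stand neither at C3 nor directly opposite it each carry a hydrogen. The ring carbon opposite C3, in the para position, is joined by a single carbon-carbon bond to a second benzene ring. That second ring is a pentafluorophenyl group, with a fluorine on each of its five remaining carbons.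

Now the right side. The product is `CS[C:5](=[O:1])[S:8][c:3]1ccc(-c2c(F)c(F)c(F)c(F)c2F)cc1`. Here C5 has O1 as a double-bonded partner, and O1 has no other partner. S8 now stands between C5 and C3, so the benzene ring hangs from C5 through sulfur. O1-C5 rises to a double bond, and C5-S8 drops to a single bond. C5 in the product carries two sulfurs and one oxygen, where the reactant has two sulfurs and one oxygen arranged the other way about: one sulfur double-bonded, the oxygen single-bonded. The two molecules are isomers, and each is neutral as drawn.

A reaction energy is the difference between the reactant and the product, each at its lowest located minimum; the energies are electronic, in the gas phase; the two levels differ in how the energy is computed, not in the structures: the geometries are those of B3LYP-D3(BJ)/def2-SVP. For this step the calculation gives a reaction energy of -13.4 kcal/mol at B3LYP-D3(BJ)/def2-SVP and of -15.8 kcal/mol at B3LYP-D3(BJ)/def2-TZVP; that is a shift of -2.4 kcal/mol. Within the class, over 253 counted steps, shifts run from -2.9 kcal/mol to -2.2 kcal/mol in eight cases of ten, with a median of -2.4 kcal/mol; this step, one of those counted, lies inside that span. On a further step of the class, the reaction energy at B3LYP-D3(BJ)/def2-TZVP is estimated as the one at B3LYP-D3(BJ)/def2-SVP less 2.4 kcal/mol, usually to within 0.5 kcal/mol (how far that span reaches from its median); the margin is on the shift between the two levels alone, not on how accurate either level is. On this step -13.4 kcal/mol less 2.4 kcal/mol gives -15.8 kcal/mol, which is the value computed at B3LYP-D3(BJ)/def2-TZVP to the tenth; without the median shift the two values lie 2.4 kcal/mol apart.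

How often such an estimate holds was counted on some computed cases of the class; for further cases it may hold less often.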